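Bonds to make and break in `Fc1ccccc1[N+:3]([CH-:8][CH:2]=[CH2:7])=[CH2:4]>>Fc1ccccc1[N:3]1[CH:8]=[CH:2][CH2:7][CH2:4]1`: C4-C7 forms, and nothing breaks. The other changes are changes of bond type. N3-C4 drops to a single bond. C2-C7 drops to a single bond. C8-C2 rises to a double bond.

Reading the left side atom by atom: N3 carries the formal plus charge and has three partners, the fluorophenyl ring, C4 through a double bond and C8 through a single bond. C8 carries the formal minus charge and is joined to C2, and C2 is double-bonded to C7. So C4, N3, C8, C2 and C7 make an open chain with a methylene end at each terminus, and the new bond joins those two termini.

On the right side both formal charges are gone. The drawn product has a five-membered ring with one nitrogen in it. Its atoms in sequence are N3, C8, C2, C7 and C4, then back to N3. Outside the fluorophenyl ring the left side has two drawn double bonds, N3-C4 and C2-C7, and the right side has one, C8-C2. No hydrogen moves: C8 and C2 bear one each and C4 and C7 bear two each, on both sides. The fluorine stands on the ring carbon next to the one bonded to N3, and it stays there.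

The step drawn here, read from left to right, is a 1,5-electrocyclisation of a C-vinyl azomethine ylide.

Conventions for these notes: unless something else is named, an energy here is an electronic energy at B3LYP-D3(BJ)/def2-SVP in the gas phase, and a barrier is counted from the minimum at the reactant end of the path. Second convention: by bond order is meant the Wiberg bond order in the IAO basis, by charge the IAO charge. The path runs in one stage.

Where does the transition state lie? The transition state lies at 35% of the stretch of the path in which the bonds change. What do the energy and C4-C7 look like at that saddle point? At 35% of the stretch of the path in which the bonds change the electronic energy at B3LYP-D3(BJ)/def2-SVP in the gas phase is 8.7 kcal/mol above the minimum at the reactant end of the path, with C4-C7 at 2.50 Å (bond order 0.43).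

How high is the barrier? The climb comes out as a barrier of 8.7 kcal/mol in electronic energy above the minimum at the reactant end of the path at B3LYP-D3(BJ)/def2-SVP in the gas phase, beside a barrier of 8.1 kcal/mol in electronic energy above the minimum at the reactant end of the path at ωB97M-V/def2-TZVP//B3LYP-D3(BJ)/def2-SVP in the gas phase.

How far has the bond change come at the transition state? Judged by how far the bond change has come at the transition state, 31% (under 40% early, over 60% late), the transition state is early; the per cent of the stretch says where it lies on the way, which is another measure.

At what point of the stretch is C4-C7 midway through its change? C4-C7 reaches half of its change at 49% of the stretch of the path in which the bonds change.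

Then C4-C7 once more: at 99% of the stretch of the path in which the bonds change the electronic energy at B3LYP-D3(BJ)/def2-SVP in the gas phase is 29.4 kcal/mol below the minimum at the reactant end of the path, with C4-C7 at 1.76 Å (bond order 0.96). At 99% of that stretch the path is not yet at its end: the energy there lies 13.5 kcal/mol above the minimum at the product end of the path. The step has a -42.9 kcal/mol reaction energy in electronic energy between the minima at the two ends of the path at B3LYP-D3(BJ)/def2-SVP in the gas phase.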